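The bonds to be made and broken are read from the labelled reaction, `Fc1ccc([N:5]=[N+:2]=[N-:9])cc1.C[C:3]#[CH:7]>>C[c:3]1[n:9][n:2][n:5](-c2ccc(F)cc2)[cH:7]1`. The step drawn here, read from left to right, is a 1,3-dipolar cycloaddition of an azide to an alkyne. Two bonds form, N5-C7 and N9-C3, and none breaks as drawn. One reactant, `[N-:9]=[N+:2]=[N:5]c1ccc(F)cc1`, is an aryl azide, a chain of three nitrogens: N5 is bonded to the benzene ring, N2 stands in the middle with a formal positive charge, and N9 ends the chain with a formal negative charge. The benzene ring carries a fluorine para to N5. The other reactant, `[CH:7]#[C:3]C`, is propyne, whose triple bond joins C3 and C7. C3 bears the methyl group and C7 bears a hydrogen. The product, `C[c:3]1[cH:7][n:5](-c2ccc(F)cc2)[n:2][n:9]1`, is a triazole, a five-membered ring of three nitrogens and two carbons. Its two substituents, the aryl group and the methyl group, stand on N5 and C3, with C7 between them in the ring.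

The geometries are those optimised in the gas phase, and a solvent model enters by single-point energies on them; barriers are told in electronic energy, at B3LYP-D3(BJ)/def2-SVP; each barrier stands above the separated molecules. In the gas phase this step's barrier is 15.2 kcal/mol; in a conductor-like polarizable continuum model of toluene it is 16.3 kcal/mol; that makes a shift of +1.1 kcal/mol. With 486 steps of this class counted, the median of the shifts is +1.1 kcal/mol, and +0.6 kcal/mol to +1.7 kcal/mol is the span of eight in ten; this step belongs to those counted and lies within that span. For a further step that belongs to this class, the estimate of the barrier in the conductor-like model of toluene is the value in the gas phase plus 1.1 kcal/mol, in most cases within 0.6 kcal/mol, the span's greatest distance from the median; the margin tells how well the one medium's barrier can stand in for the other's, nothing on the continuum model's accuracy; the margin of this class is larger than half of its median shift (0.6 kcal/mol against 1.1 kcal/mol): in eight of ten counted steps the barrier shifts the same way, by +0.6 kcal/mol at one end and +1.7 kcal/mol at the other. For the step at hand, 15.2 kcal/mol plus 1.1 kcal/mol gives 16.3 kcal/mol, the very value computed in the conductor-like model of toluene, to the tenth; had nothing been added, 1.1 kcal/mol would lie between the two.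

How often such an estimate holds was counted on some computed cases of the class; for further cases it may hold less often.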